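Student: How close can somebody come to the barrier and the saddle-point geometry of this cycloaddition from the drawn structures alone?

Let us begin with what the forecaster could see. It had the two drawn reactants, the drawn product, the list of bonds that change, and the method that was going to be used. It had no energy, no distance and no charge from the calculation. The whole step is `CC(=O)[C:8]#[N+:1][O-:4].O=C[CH:3]=[CH2:2]>>CC(=O)[C:8]1=[N:1][O:4][C@@H:3](C=O)[CH2:2]1`. To fix names, partner A is `CC(=O)[C:8]#[N+:1][O-:4]`, which bears N1, O4 and C8, and partner B is `[CH2:2]=[CH:3]C=O`, which bears C2 and C3. In the drawing, C8 carries an acetyl group and is joined to N1, which is joined to O4. C3 carries the aldehyde group, and C2 is the methylene end of the alkene. The product is a ring of five atoms, closed by two new bonds: C8-C2 forms and O4-C3 forms.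

Now the reasoning. The forecaster thought that the acetyl group would leave the three-atom unit short of electrons. It thought that the aldehyde would do the same to the alkene. With both sides alike in this respect, it expected no strong help from charge passing between them. The barrier should then be an ordinary one for an unassisted ring closure of this type, it reasoned. On the geometry, the forecaster argued that C8 would accept density from C2, the open end of the alkene. It therefore expected C8-C2 to be the shorter of the two forming contacts. O4 was thought to be a reluctant attacker on C3, a carbon that bears the aldehyde, so O4-C3 should be the longer one. Both contacts were expected to stand well beyond their final lengths. From that, and from the size of barrier it had in mind, the forecaster concluded that the transition state would be early.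

Turn to the calculation, and start with the geometry. The reacting atoms form a ring of five atoms at the saddle point, and the vibration that carries the system over it shows up as a single imaginary frequency of 354i cm-1. The optimised saddle point has C8-C2 measuring 2.16 Å at the transition state. For that carbon-carbon contact, the forecast of 2.20 Å for C8-C2 was 0.04 Å too long, which counts as a hit. The final value of this distance is given by C8-C2 measuring 1.51 Å at the product end of the path. The other contact appears as O4-C3 measuring 2.45 Å at the transition state. The forecast of 2.40 Å for O4-C3 was 0.05 Å too short, which counts as a hit. Once the ring is closed, the structure has O4-C3 measuring 1.45 Å at the product end of the path.

Distances say where the atoms are; bond orders say how much bonding has built up. A word on definitions: the bond orders are of Wiberg's kind, in the IAO basis and the charges are IAO charges, at B3LYP-D3(BJ)/def2-SVP. On that scale, C8-C2 stands at 32% of its change in bond order at the transition state, and O4-C3 stands at 18% of its change in bond order. For the pair as a whole, the two forming bonds have made 25% of their change in bond order on average. As to where the saddle point lies on the way from reactants to product, the blind forecast that the transition state would be early holds: the transition state is early.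

What does it cost to reach this geometry? The convention comes before any energy: unless something else is named, an energy here is an electronic energy at ωB97M-V/def2-TZVP on geometries from B3LYP-D3(BJ)/def2-SVP in the gas phase, and a barrier is counted from the complex of the two partners. Bending the two molecules into shape is one part of the price. The calculation asks for 14.5 kcal/mol of electronic energy to distort partner A into its transition-state shape at B3LYP-D3(BJ)/def2-SVP in the gas phase. It asks for 4.7 kcal/mol of electronic energy to distort partner B into its transition-state shape at B3LYP-D3(BJ)/def2-SVP in the gas phase. Set against these costs is an electronic interaction energy of -13.8 kcal/mol between the two distorted partners at the transition state at B3LYP-D3(BJ)/def2-SVP in the gas phase.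

The movement of charge between the two molecules can be read as well: partner A has given up 0.03 e of charge at the transition state.

For the overall energy change of the step, the computed path ends with a -40.4 kcal/mol reaction energy in electronic energy between the minima at the two ends of the path at ωB97M-V/def2-TZVP//B3LYP-D3(BJ)/def2-SVP in the gas phase.

That leaves the height of the climb itself. The result is a barrier of 15.8 kcal/mol in electronic energy above the complex of the two partners at ωB97M-V/def2-TZVP//B3LYP-D3(BJ)/def2-SVP in the gas phase. On this quantity, the blind forecast of 14.0 kcal/mol for the barrier in electronic energy above the complex of the two partners at ωB97M-V/def2-TZVP//B3LYP-D3(BJ)/def2-SVP in the gas phase was 1.8 kcal/mol too low, which counts as a hit.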